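`c1cccc2[CH2:2][N:7]([CH2:5]Cc21)[C:3]([CH2:4][S:1]c1c(-c2c(cccc2)Cl)ncnn1)=[O:6]`

Beside C3-N7 I find these groups. C3 carries O6 and the methylene C4. N7 carries the methylenes C2 and C5, and both belong to a saturated ring fused to a benzene ring. C2 touches that benzene ring directly. C5 reaches it through another methylene. C4 leads to S1, and S1 leads to a triazine ring. That triazine ring carries a chlorophenyl group on the carbon next to the one bearing sulfur. I draw the whole molecule now. `c1cccc2[CH2:2][N:7]([CH2:5]Cc21)[C:3]([CH2:4][S:1]c1c(-c2c(cccc2)Cl)ncnn1)=[O:6]` What happens here is a rotation around the carbon-nitrogen bond of a tertiary amide. Start and end carry the same bonds. The flanks of N7 differ, though, and that gives me something to track. Which flank of N7 faces O6 at each end? Which way do C2 and C5 go as the carbonyl turns past them? Does N7 stay flat at the top of the path, or does it fold? Does C3-N7 stretch there? Does C3-O6 answer in any way? Does the chain through C4 stay put, or does it move too? How high is the climb, and is either end lower? I have my questions, and now I need the data. Structures and energies were produced by OrbMol v2, a neural network potential. First I place the flanks. The side of O6 is held by C2 in the first minimum and by C5 in the second minimum. Then I follow the angles around the bond. The torsion O6-C3-N7-C5 goes from about 170° in the first minimum to 61° at the saddle point and to about 10° in the second minimum. The torsion O6-C3-N7-C2 reads -62° in the transition state, against about 0° in the first minimum and about 160° in the second minimum. I picture the top of the path. At the transition state both groups on N7 lean toward O6, one on each face of the carbonyl plane. Now I work through my other questions in order. C3-N7 is 1.36 Å in the first minimum, 1.43 Å in the transition structure and 1.37 Å in the second minimum. The angle sum at N7 goes from 359° in the first minimum to about 330° in the transition structure and to 355° in the second minimum. C3-O6 runs from 1.22 Å through 1.20 Å at the transition state to 1.22 Å. I look out along the chain. C3-C4 turns as well on the way. At the transition state the dihedral angle O6-C3-C4-S1 comes to 155°; it is about 80° in the first minimum and about -100° in the second minimum. Last come the energies. The measure is gas-phase electronic energy, from the first minimum, unless noted. The molecule needs a climb of 13.0 kcal/mol in electronic energy to the saddle point, with 12.6 kcal/mol as the free energy of activation at 298 K (low modes after Grimme) beside it. The path was followed from one initial conformer. The end minus the start is 0.9 kcal/mol in electronic energy, too little to call one the lower. In free energy at 298 K, the end minus the start is 0.8 kcal/mol. I note where the numbers lead back to. The potential aims to copy ωB97M-V in def2-TZVPD. My walk covers one route. Just one of the two paths over the top was calculated.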